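Which bonds have to be made, and which have to give way, in `C[CH:5]=[N+:7]=[N-:4].C[C:6]([N+](=O)[O-])=[CH2:8]>>C[C@@H:5]1[N:7]=[N:4][C@:6](C)([N+](=O)[O-])[CH2:8]1`? The step drawn here, read from left to right, is a 1,3-dipolar cycloaddition of a diazo compound to an alkene. The two bonds to make are C5-C8 and N4-C6, and both form in the same step. Nothing on the drawing breaks outright. C5-N7 drops to a single bond, and C8-C6 drops to a single bond as well. N7-N4 is drawn as a double bond on both sides of the arrow.

The diazo partner is diazoethane, a chain of three atoms: C5, N7 and N4. C5 carries a methyl group and one hydrogen, N7 carries the formal positive charge, and N4, at the open end of the chain, carries the formal negative charge. The alkene partner has two different ends. C8 is a methylene end with two hydrogens, and C6 carries a methyl group and a nitro group, with no hydrogen on it.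

The new bonds pair the atoms this way: the diazo carbon C5 goes to the methylene end C8, and the end nitrogen N4 goes to C6, the carbon with the nitro group. At the saddle point the reacting atoms form a ring of five atoms.

The product has a new ring of five atoms, closed by C5-C8 and N4-C6, with the two nitrogens side by side in it. The formal charges on N7 and N4 are gone. C5 now bears its methyl group and hydrogen as a ring carbon, C6 bears its methyl and nitro groups, and the drawing gives both carbons a defined configuration.

On geometries from B3LYP-D3(BJ)/def2-SVP throughout: electronic energies in the gas phase, with barriers from the complex of the two partners. Counted from the separated molecules this step's barrier at B3LYP-D3(BJ)/def2-SVP is 1.9 kcal/mol: the two first bind to a complex 7.1 kcal/mol below them, and it is from that complex that the climb to the saddle point starts; so the barriers here count from it. The depth of the complex is no sharp number here: in a double-zeta basis close partners borrow each other's basis functions, and that lowers both the complex and the transition state by a few kcal/mol against the separated molecules. +0.4 kcal/mol: by so much this step's barrier moves from B3LYP-D3(BJ)/def2-SVP, 9.0 kcal/mol, to B3LYP-D3(BJ)/def2-TZVP, 9.4 kcal/mol. That move has a median of +1.0 kcal/mol in its class (674 steps computed alike) and runs from +0.4 kcal/mol to +1.7 kcal/mol in eight of ten: this step lies at the lower edge of that span. In eight of ten or more of these steps the class's median, added to the barrier at B3LYP-D3(BJ)/def2-SVP, gave the barrier at B3LYP-D3(BJ)/def2-TZVP to within 0.7 kcal/mol: on a next step of the class computed alike allow for that much. For this step too the sum came within the allowance: 10.0 kcal/mol, 0.6 kcal/mol from its barrier at B3LYP-D3(BJ)/def2-TZVP; taken as it is, the barrier at B3LYP-D3(BJ)/def2-SVP misses that at B3LYP-D3(BJ)/def2-TZVP by 0.4 kcal/mol; this step is one of the 674 steps counted.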